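`CCC[C:4]1=[CH:7][O:9][C:5]1(C)C>>CCC[C:4]([CH:7]=[O:9])=[C:5](C)C`

`C[C:5]1(C)[O:9][CH:7]=[C:4]1C(=O)C(F)(F)F>>C[C:5](C)=[C:4](C(=O)C(F)(F)F)[CH:7]=[O:9]`

The two reactions drawn here belong to one class: read from left to right, each is a four-electron ring opening of a 2H-oxete.

The two structures differ in one group, the one on C4: a propyl group in the propyl member and a trifluoroacetyl group in the trifluoroacetyl member. Each reactant is a four-membered ring of C4, C7, O9 and C5, with a double bond between C4 and C7. C5 carries two methyl groups, and C7 carries one hydrogen. The propyl group joins C4 through the end of its unbranched chain of three carbons; the trifluoroacetyl group joins C4 through its carbonyl carbon, which also bears a trifluoromethyl group. The bond changes are the same in both members. O9-C5 breaks and the ring opens, while no bond forms between atoms that were apart. O9-C7 rises to a double bond, C4-C5 rises to a double bond, and C7-C4 drops to a single bond. The varied group thus sits directly on a reacting atom, C4, which is bonded to C5, one end of the breaking bond. Both products are open-chain aldehydes, with C7 and O9 as the aldehyde group on C4 and with C5 still carrying its two methyl groups. The product of the trifluoroacetyl member also has the ketone carbonyl of its group.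

A gap is called only where it is larger than 1.0 kcal/mol; each structure is the one optimised at B3LYP-D3(BJ)/def2-SVP, whatever the level of its energy; the numbers compared are electronic energies in the gas phase; the two barriers have one kind of zero: the reactant at its lowest located minimum.

For the propyl member the barrier at M06-2X/def2-TZVP is 32.3 kcal/mol, for the trifluoroacetyl member it is 24.8 kcal/mol, a gap of 7.5 kcal/mol with the trifluoroacetyl member as the lower.

At ωB97M-V/def2-TZVP the barrier is 29.6 kcal/mol for the propyl member and 22.4 kcal/mol for the trifluoroacetyl member: the trifluoroacetyl member has the lower one, by 7.2 kcal/mol.

With the change of level the propyl member's barrier moves by -2.7 kcal/mol and the trifluoroacetyl member's by -2.4 kcal/mol; the gap between the two, counted as the trifluoroacetyl member's barrier less the propyl member's, changes from -7.5 kcal/mol to -7.2 kcal/mol, by 0.3 kcal/mol.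

Taking the counted pairs of the class together, 368 pairs of 264 reactions, 2.6 kcal/mol is the median size of a barrier's move and 0.2 kcal/mol that of a gap's; eight of ten gaps move by 0.4 kcal/mol or less; among the 296 pairs with a called gap at M06-2X/def2-TZVP the order is the same at ωB97M-V/def2-TZVP for 288, the other way round for none and too close to call for 8; the count holds this pair too.

Turning to a further pair of the class, the estimate of the gap at ωB97M-V/def2-TZVP is the gap at M06-2X/def2-TZVP, to within 0.4 kcal/mol in eight cases of ten; the barriers themselves move at least twice as far: 2.6 kcal/mol in the median against 0.2 kcal/mol; what is counted is how the change of level carries through a pair, not the error of either level.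

This pair's own move of the gap, 0.3 kcal/mol, lies within the 0.4 kcal/mol of eight in ten; the trifluoroacetyl member has the lower barrier at M06-2X/def2-TZVP and at ωB97M-V/def2-TZVP alike: the order holds.

How often such an estimate holds was counted on some computed cases of the class; for further cases it may hold less often.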